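I start with the drawn structures. The methyl member is `C[C:5]1=[CH:9]CC[CH:8]=[CH:1]1.[CH2:4]=[O:2]>>C[C:5]1=[CH:1][C@@H:8]2CC[C@H:9]1[O:2][CH2:4]2`. The cyano member is `N#C[C:5]1=[CH:9]CC[CH:8]=[CH:1]1.[CH2:4]=[O:2]>>N#C[C:5]1=[CH:1][C@@H:8]2CC[C@H:9]1[O:2][CH2:4]2`. The diene in the methyl case is `C[C:5]1=[CH:9]CC[CH:8]=[CH:1]1`, a six-membered ring, and its partner is `[CH2:4]=[O:2]`. In the cyano case the diene is `N#C[C:5]1=[CH:9]CC[CH:8]=[CH:1]1`. I walk the diene: C9, C5, C1, C8. The varied group sits on C5. C5 itself takes no new bond. It is joined directly to C9. C9-O2 forms and C8-C4 forms. C8 is two atoms away from C5, beyond C1. That fixes where the change sits: next to one reacting end and further from the other.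

What would one expect from this alone? The forecaster reasoned that the carbonyl partner takes electron density and that the diene gives it. It pictured the carbon-carbon bond running ahead of the carbon-oxygen bond, so that positive character would build up over C1, C5 and C9. The forecaster thought a methyl group on C5 would help the diene to donate and would steady that positive character. The forecaster argued that a cyano group would pull density out of the diene and, mistakenly, that it would make C9 a poorer partner for the oxygen, when in fact a cyano group on C5 makes C9 more electrophilic, which suits the nucleophilic oxygen. It expected the methyl member to have the lower barrier. The forecaster judged the effect of an inner diene position to be moderate, and it guessed the gap on that scale.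

I need energies now, and energies are given in electronic energy at ωB97M-V/def2-TZVP//B3LYP-D3(BJ)/def2-SVP in the gas phase, unless something else is named, and a barrier is counted from the separated molecules. On the ranking of the two barriers, the blind forecast that the methyl member would have the lower barrier does not hold: the barrier in electronic energy above the separated molecules at ωB97M-V/def2-TZVP//B3LYP-D3(BJ)/def2-SVP in the gas phase for the methyl member, 21.6 kcal/mol, is higher than that for the cyano member, 20.2 kcal/mol. I commit to that and move on. From one member to the other, the barrier in electronic energy above the separated molecules at ωB97M-V/def2-TZVP//B3LYP-D3(BJ)/def2-SVP in the gas phase of the cyano member lies 1.4 kcal/mol below that of the methyl member. The blind forecast of 2.5 kcal/mol for the gap by which the methyl member would lie below the other, both barriers taken in electronic energy above the separated molecules at ωB97M-V/def2-TZVP//B3LYP-D3(BJ)/def2-SVP in the gas phase, came out 3.9 kcal/mol too large.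

Now I look at each transition state. A word on terms: by bond order is meant the Wiberg bond order in the IAO basis, by charge the IAO charge, at B3LYP-D3(BJ)/def2-SVP. The group stands beside C9. I ask about C9 at once. In the calculation, the charge on C9 at the transition state of the cyano member, 0.04 e, is more positive than that at the transition state of the methyl member, 0.01 e. The atom that bonds to C9 is O2. For that atom, the charge on O2 at the transition state of the cyano member, -0.43 e, is more positive than that at the transition state of the methyl member, -0.46 e. Next I ask how evenly the bonds change. Here the synchronicity at the transition state of the methyl member, 0.82, is smaller than that at the transition state of the cyano member, 0.90. For the remaining quantities, the two members are about the same in the mean share of their change in bond order that the two forming bonds have made, the charge on C8 and the charge on C4, all at the transition state.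

Where does the step end? The computed products show that the reaction energy in electronic energy between the separate, relaxed molecules of the two sides at ωB97M-V/def2-TZVP//B3LYP-D3(BJ)/def2-SVP in the gas phase for the methyl member, -25.4 kcal/mol, and that for the cyano member, -24.9 kcal/mol, are about the same. One check is left, the level of the geometry itself. There the barrier in electronic energy above the separated molecules at B3LYP-D3(BJ)/def2-SVP in the gas phase for the methyl member, 15.8 kcal/mol, and that for the cyano member, 15.0 kcal/mol, are about the same.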